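`[H]/[N:8]=[CH:5]/[C:3](C)=[C:9]=[NH:7].C=[CH2:1]`

Study note, one step. On the drawing, C3 carries a methyl group and stands between C5 and C9, C5 carries one hydrogen, and N7 and N8 each carry one hydrogen. The reaction as drawn: `[H]/[N:8]=[CH:5]/[C:3](C)=[C:9]=[NH:7].C=[CH2:1]>>[H]/[N:7]=[C:9](/[C:3](C)=[CH:5]\[NH2:8])[CH:1]=C`. A class here gathers steps in which the same bonds change; in this step a carbon-carbon bond forms, a hydrogen-nitrogen bond forms, a carbon-hydrogen bond breaks, a carbon-carbon single bond becomes a double bond, a carbon-carbon double bond becomes a single bond and a carbon-nitrogen double bond becomes a single bond; its fellow members are steps that start from two molecules, from a public data set, recomputed here. The sorting looks at the changing bonds and at which of them share an atom, at nothing beyond in the molecules; the members hold up to 9 non-hydrogen atoms. One molecule, `[H]/[N:8]=[CH:5]/[C:3](C)=[C:9]=[NH:7]`, is an open chain of five heavy atoms with the methyl group as a branch: N8 is double-bonded to C5, C5 is singly bonded to C3, C3 is double-bonded to C9, and C9 is double-bonded to N7. C9 is the central carbon of a ketenimine unit, and N8 with C5 is an imine end. The other molecule, `C=[CH2:1]`, is ethene: C1 is one of its two carbons and H1 one of its four hydrogens. Between the two molecules, C9-C1 forms and N8-H1 forms, while C1-H1 breaks. Inside the chain, N8-C5 drops to a single bond, C3-C5 rises to a double bond, and C9-C3 drops to a single bond. At the saddle point six of the seven named atoms form a ring, C9, C3, C5, N8, H1 and C1, and N7 lies outside it. New in the product, `[H]/[N:7]=[C:9]([CH:1]=C)/[C:3](C)=[CH:5]\[NH2:8]`: N8 is an amino nitrogen with two hydrogens, and C9 bears a vinyl group through C1. In this class two molecules meet at the saddle point; level, geometries and harmonic frequencies: B3LYP-D3(BJ)/def2-SVP; ideal gases, 298.15 K, 1 atm each; barriers count from the separated molecules. Zero-point energy, thermal enthalpy and entropy all change on the way up; the first two changes, and minus the temperature times the third, make the electronic barrier a free energy of activation. +10.0 kcal/mol: that is the correction of this step, whose barrier is 28.6 kcal/mol in electronic energy and 38.6 kcal/mol in free energy. At the saddle point the two partners travel and tumble as one body; the free motion that is lost shows in the entropy term, +11.9 kcal/mol by itself. Counted over 48 of the class's steps, the correction has a median of +10.1 kcal/mol; the middle four fifths reach from +8.0 kcal/mol to +11.2 kcal/mol; the step told here lies inside that range. Adding 10.1 kcal/mol to the electronic barrier of each of these steps gave the one in free energy to within 2.1 kcal/mol in at least four cases in five: the margin to keep. Checked on this step itself: 38.7 kcal/mol from the rule, 38.6 kcal/mol from the calculation, a distance of 0.1 kcal/mol, inside the margin. B3LYP-D3(BJ)/def2-SVP puts this step's electronic barrier too low: on the same geometries ωB97M-V/def2-TZVP gives 38.6 kcal/mol.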